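Student: when somebody quotes "the barrier" of this rearrangement, which number is meant?

Tutor: Start with the drawing, `CO[C:6]([O:1][C@@H:5](C(N)=O)[CH:7]=[CH2:4])=[CH2:9]`. O1 joins two pieces. On one side stands C6, which carries a methoxy group and a double bond to the methylene end C9. On the other side stands C5, which carries a carboxamide group and the vinyl group made of C7 and C4. In the product `CO[C:6](=[O:1])[CH2:9][CH2:4]/[CH:7]=[CH:5]\C(N)=O`, C9-C4 is a new bond and O1-C5 is lost. C6-O1 rises to a double bond, and so does C5-C7. C9-C6 drops to a single bond, and C7-C4 likewise. The reacting atoms form a ring of six at the transition state, in the boat shape.

The forecaster reasoned that the methoxy group on C6 should help C9 reach C4. It thought the carboxamide on C5 would make the loss of O1-C5 harder and would offset part of that help. The boat should, in the forecaster's view, cost something beyond a chair, so the forecaster expected its estimate to move upward from the chair value. For the reaction energy, the forecaster argued that trading a weak carbon-carbon double bond and a carbon-oxygen single bond for a strong carbonyl should release energy, and that conjugation of the new double bond with the amide would add to it.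

Now a convention is needed: barriers are counted from the reactant at its lowest located minimum; unless something else is named they are given in electronic energy, in the gas phase, at ωB97M-V/def2-TZVP//B3LYP-D3(BJ)/def2-SVP. For this saddle point the calculation finds a barrier of 28.8 kcal/mol in electronic energy above the reactant at its lowest located minimum at ωB97M-V/def2-TZVP//B3LYP-D3(BJ)/def2-SVP in the gas phase. On the climb, the blind forecast of 31.0 kcal/mol for the barrier in electronic energy above the reactant at its lowest located minimum at ωB97M-V/def2-TZVP//B3LYP-D3(BJ)/def2-SVP in the gas phase was 2.2 kcal/mol too high. The blind forecast of -25.0 kcal/mol for the reaction energy in electronic energy between the separate, relaxed molecules of the two sides at ωB97M-V/def2-TZVP//B3LYP-D3(BJ)/def2-SVP in the gas phase was 12.7 kcal/mol too high.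

From here the same saddle point is quoted in other kinds of energy. With zero-point energy, going from electronic energy to electronic energy with zero-point energy at B3LYP-D3(BJ)/def2-SVP in the gas phase lowers the barrier, counted from the reactant at its lowest located minimum, by 1.3 kcal/mol. Next, going from electronic energy to enthalpy at B3LYP-D3(BJ)/def2-SVP in the gas phase lowers the barrier, counted from the reactant at its lowest located minimum, by 1.6 kcal/mol. The harmonic free energy comes out as a barrier of 28.0 kcal/mol in free energy (harmonic, 1 atm) above the reactant at its lowest located minimum at ωB97M-V/def2-TZVP//B3LYP-D3(BJ)/def2-SVP in the gas phase.

Soft vibrations can be handled differently. In the treatment after Grimme each vibration's entropy lies between that of a harmonic oscillator and that of a free rotor, closer to the rotor the softer the vibration is, while zero-point energy and enthalpy stay harmonic. Treated this way, the step has a barrier of 27.9 kcal/mol in free energy (low modes after Grimme, 1 atm) above the reactant at its lowest located minimum at ωB97M-V/def2-TZVP//B3LYP-D3(BJ)/def2-SVP in the gas phase. At the other standard state it has a barrier of 27.9 kcal/mol in free energy (low modes after Grimme, 1 M) above the reactant at its lowest located minimum at ωB97M-V/def2-TZVP//B3LYP-D3(BJ)/def2-SVP in the gas phase.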